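A cyano group and a tert-butyl group sit next to the reacting carbons in `C/[N+:3]([CH2-:2])=[CH:1]\C#N.CC(C)(C)[CH:6]=[CH2:5]>>CC(C)(C)[C@@H:6]1[CH2:2][N:3](C)[C@H:1](C#N)[CH2:5]1`. As drawn, from left to right, this step is a 1,3-dipolar cycloaddition of an azomethine ylide to an alkene. The ylide, `C/[N+:3]([CH2-:2])=[CH:1]\C#N`, holds three reacting atoms in a row: C1, N3 and C2. Its centre, N3, bears a methyl group and a formal positive charge, and it is doubly bonded to C1. C1 carries the cyano group and one hydrogen. C2 is a methylene end with a formal negative charge, joined to N3 by a single bond as drawn. The formal charges cancel, and the ylide is neutral overall. The alkene, `CC(C)(C)[CH:6]=[CH2:5]`, has its double bond between C5 and C6. C5 is a terminal methylene carbon with two hydrogens and no substituent. C6 carries one hydrogen and the tert-butyl group, whose quaternary carbon is attached directly to C6. The new bond C1-C5 joins the cyano-bearing carbon to the terminal methylene carbon of the alkene, and the new bond C2-C6 joins the methylene end of the ylide to the carbon bearing the tert-butyl group. C5-C6 and C1-N3 each drop to a single bond. The product, `C[N:3]1[CH2:2][C@@H:6](C(C)(C)C)[CH2:5][C@H:1]1C#N`, holds a new five-membered ring, a pyrrolidine, closed by the two new bonds. In it C1 bears the cyano group and C6 the tert-butyl group, each with one hydrogen and each a stereocentre as drawn, and N3 is a neutral amine nitrogen that keeps its methyl group. Counted from the separated molecules: electronic energies, gas phase, geometries from B3LYP-D3(BJ)/def2-SVP throughout. The transition state computed for this step is the endo one. 12.1 kcal/mol at B3LYP/def2-SVP, 2.3 kcal/mol at B3LYP-D3(BJ)/def2-SVP: this step's barrier moves by -9.8 kcal/mol between the two. Of its class 61 steps are computed alike: for them that move has a median of -9.1 kcal/mol, and eight of ten lie between -10.1 kcal/mol and -7.9 kcal/mol: this step lies inside that span. A next step of this class computed alike: its barrier at B3LYP/def2-SVP plus the class's median, give or take 1.2 kcal/mol, is what to expect at B3LYP-D3(BJ)/def2-SVP: it held in eight of ten or more of these steps. This step's own sum, 3.0 kcal/mol, misses its barrier at B3LYP-D3(BJ)/def2-SVP by 0.7 kcal/mol: within the allowance; taken as it is, the barrier at B3LYP/def2-SVP misses that at B3LYP-D3(BJ)/def2-SVP by 9.8 kcal/mol; this step is one of the 61 steps counted.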